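`C[C:8]1=[C:9](Oc2ccccc2)[CH2:6]O[CH2:3]1>>C[c:8]1[c:9](Oc2ccccc2)[cH:6]o[cH:3]1.[H][H]`

`C[Si](C)(C)O[C:9]1=[C:8](C)[CH2:3]O[CH2:6]1>>C[Si](C)(C)O[c:9]1[c:8](C)[cH:3]o[cH:6]1.[H][H]`

The pair shown is made of two reactions of a single class: from left to right as drawn, a loss of dihydrogen from a five-membered ring (a 1,4-elimination across the ring) each time.

The single change between the two structures is the group on C9: a phenoxy group in the phenoxy member, a trimethylsiloxy group in the trimethylsiloxy member, each joined to C9 through its oxygen atom. The left-hand side of each reaction holds one molecule, a five-membered ring made of C3, C6, C8, C9 and one oxygen atom, with a double bond between C8 and C9. C3 carries H3 and C6 carries H6, and these two carbons flank the ring oxygen. The right-hand side holds two molecules: dihydrogen and the same ring with two double bonds. In both members C3-H3 breaks, H6-C6 breaks and the new bond H6-H3 forms. In the drawn product C6-C9 rises to a double bond, C8-C3 rises to a double bond, and C9-C8 drops to a single bond. The changed group stands on C9 on both sides of each reaction, so it sits on an atom of the two ring bonds C6-C9 and C9-C8. It stands next to C6, which gives up H6, and further off from C3, which gives up H3.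

Both reaction energies are defined alike: the difference between the separate, relaxed molecules of the two sides, with the left-hand side subtracted; the four reaction energies are electronic energies, computed for the gas phase; reactants and products keep the structures optimised at B3LYP-D3(BJ)/def2-SVP, at whichever level their energy is computed; lower means more negative or less positive, and a lower member is named only where the two differ by more than 1.0 kcal/mol.

At B3LYP-D3(BJ)/def2-SVP the phenoxy member shows a reaction energy of 15.5 kcal/mol, the trimethylsiloxy member one of 16.6 kcal/mol; the difference comes to 1.1 kcal/mol, and the lower value belongs to the phenoxy member.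

The phenoxy member's reaction energy at B3LYP-D3(BJ)/def2-TZVP amounts to 15.1 kcal/mol, the trimethylsiloxy member's to 16.3 kcal/mol: a difference of 1.2 kcal/mol, and the phenoxy member lies lower.

On paper, the trimethylsiloxy member's reaction forwards and the phenoxy member's backwards add up to an exchange, whose energy is the trimethylsiloxy member's reaction energy less the phenoxy member's.

The phenoxy member's reaction energy shifts by -0.4 kcal/mol between B3LYP-D3(BJ)/def2-SVP and B3LYP-D3(BJ)/def2-TZVP; the trimethylsiloxy member's shifts by -0.3 kcal/mol; with its sign, the difference is +1.1 kcal/mol before and +1.2 kcal/mol after the change, 0.1 kcal/mol apart.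

For this class the count runs over 213 pairs, which draw on 178 reactions: a pair's difference changes by a median of 0.1 kcal/mol, against 1.0 kcal/mol for a reaction energy alone, both as sizes; in eight pairs out of ten the change is 0.2 kcal/mol or less; ranking is possible at B3LYP-D3(BJ)/def2-SVP for 88 pairs: at B3LYP-D3(BJ)/def2-TZVP the ranking comes out the same in 85, opposite in none, too close to call in 3; this pair was itself counted.

For a pair of the class that was not counted, no correction is applied: the difference at B3LYP-D3(BJ)/def2-SVP is taken over at B3LYP-D3(BJ)/def2-TZVP, and eight times out of ten that misses by 0.2 kcal/mol or less; of the 88 ranked pairs the ranking survives in 85; single reaction energies are shifted at least twice as much, 1.0 kcal/mol against 0.1 kcal/mol in the median; the 0.2 kcal/mol reflects how the differences scatter, not how accurate either level is.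

This pair's own difference changes by 0.1 kcal/mol between the two settings, within the rule's 0.2 kcal/mol; the phenoxy member stays the lower member, at B3LYP-D3(BJ)/def2-SVP and at B3LYP-D3(BJ)/def2-TZVP.

How often such an estimate holds was counted on some computed cases of the class; for further cases it may hold less often.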